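`C=[CH:8]C.N[NH:1][CH:2]=O`

Question: what does replacing the hydrogen on N1 by an amino group do to the barrier of this four-centre exchange, and what does each transition state look like?

The structures come before any number. In the hydrogen member the reaction is `C=[CH:8]C.N[NH:1][CH:2]=O>>C=[C:8](C)[CH:2]=O.N[NH2:1]`, in the amino member it is `C=[CH:8]C.N[N:1](N)[CH:2]=O>>C=[C:8](C)[CH:2]=O.N[NH:1]N`. Propene, `C=[CH:8]C`, is the same partner in both. C8 is its inner vinylic carbon, bonded to a methyl group, to the methylene end of the double bond and to H8. In the other partner N1 is bonded to the formyl carbon C2 and to an amino group. The remaining position on N1 holds a hydrogen in `N[NH:1][CH:2]=O` and a second amino group in `N[N:1](N)[CH:2]=O`. The varied group therefore sits directly on a reacting atom. Between reactants and products C8-C2 forms, H8-N1 forms, C8-H8 breaks and N1-C2 breaks. The reacting atoms form a ring of four atoms at the transition state.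

From the structures alone, the forecaster reasoned that the barrier would depend on how easily the amide bond loosens and on how willingly N1 takes up H8. It reasoned that the lone pairs of two neighbouring amino nitrogens would repel the lone pair on N1 and push this nitrogen toward a pyramidal shape, so that its conjugation with the carbonyl group would be weakened in the reactant. The forecaster expected the amide bond to stretch more easily for that reason, and it expected N1 to be a better acceptor for H8. It judged that destabilisation of the reactant would outweigh the lone pair repulsion in the product. The forecaster expected the amino member to have the lower barrier, by a moderate margin.

A word on conventions: unless something else is named, an energy here is an electronic energy at B3LYP-D3/TZVP in the gas phase, and a barrier is counted from the separate reactants, each as the data set optimised it on its own. The energies are the RGD1 data set's own, at B3LYP-D3/TZVP; the set assigned each saddle point to its reaction with a trained classifier and reports no path followed from any of them at a DFT level; bond orders and charges are ours, at B3LYP-D3(BJ)/def2-SVP on the data set's geometries. On which member comes out where, the blind forecast that the amino member would have the lower barrier holds: the barrier in electronic energy at B3LYP-D3/TZVP in the gas phase (above the separate reactants, each as the data set optimised it on its own) for the amino member, 62.4 kcal/mol, is lower than that for the hydrogen member, 71.1 kcal/mol. In the calculation the barrier in electronic energy at B3LYP-D3/TZVP in the gas phase (above the separate reactants, each as the data set optimised it on its own) of the amino member lies 8.7 kcal/mol below that of the hydrogen member. As to the size of the gap, the blind forecast of 3.0 kcal/mol for the gap by which the amino member would lie below the other, both barriers taken in electronic energy at B3LYP-D3/TZVP in the gas phase (above the separate reactants, each as the data set optimised it on its own), came out 5.7 kcal/mol too small.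

Now the two saddle points. The changed group stands on N1, and the bond to ask about at once is N1-C2. The optimised structures show N1-C2 measuring 1.60 Å at the transition state of the hydrogen member and N1-C2 measuring 1.63 Å at the transition state of the amino member. For everything on how far a bond has come, bond orders are Wiberg bond orders in the IAO basis, at B3LYP-D3(BJ)/def2-SVP on the data set's geometries. In one member C8-H8 is further along than N1-C2 at the transition state of the hydrogen member, and at the transition state of the hydrogen member, C8-C2 and N1-C2 are about equally far along. In the other at the transition state of the amino member, N1-C2 is less advanced than C8-H8, and at the transition state of the amino member, C8-C2 and N1-C2 are about equally far along. For the rest of the ring, the two members are about the same in the C8-C2 distance, the H8-N1 distance, the C8-H8 distance, the mean share of their change in bond order that the four forming and breaking bonds have made and the synchronicity, all at the transition state. On position, the transition state is central in both members. On the product side, the reaction energy in electronic energy at B3LYP-D3/TZVP in the gas phase (between the molecules of the two sides, each as the data set optimised it on its own) for the amino member, 5.9 kcal/mol, is lower than that for the hydrogen member, 13.1 kcal/mol.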